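Where on its path does the saddle point of this ketene and aldehyde step lie, and how does it stand among steps of its kind?

Take the drawing as the place to begin: `C[CH:9]=[C:4]=O.COC(C[CH:5]=[O:1])OC>>COC(C[C@@H:5]1[C@@H:9](C)[C:4](=O)[O:1]1)OC`. On the left stand the ketene `C[CH:9]=[C:4]=O` and the aldehyde `COC(C[CH:5]=[O:1])OC`. C9, one end of the ketene unit, carries a methyl group and one hydrogen and is doubly bonded to C4. C4 carries no hydrogen: its second double bond goes to the ketene oxygen. In the aldehyde, C5 carries one hydrogen and a methylene group, and that methylene group leads on to a carbon with two methoxy groups and a hydrogen. O1 is the carbonyl oxygen on C5 and has no other neighbour.

As drawn, from left to right, this step is a [2+2] cycloaddition of a ketene with a carbonyl compound to a beta-lactone.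

Now follow the atoms across the arrow. Two bonds form in this step. C9-C5 forms, a new carbon-carbon bond between the methyl-bearing carbon of the ketene and the carbonyl carbon of the aldehyde. C4-O1 forms, a new carbon-oxygen bond between the central carbon of the ketene and the aldehyde oxygen. Two drawn double bonds change as well: C9-C4 drops to a single bond, and C5-O1 drops to a single bond. Every atom on the left is found again on the right.

The product `COC(C[C@H:5]1[O:1][C:4](=O)[C@@H:9]1C)OC` has one four-membered ring of three carbons and one oxygen. Read round that ring, the atoms run O1, C4, C9, C5, and back to O1. C4 keeps its double bond to the former ketene oxygen, which now stands outside the ring as a carbonyl oxygen. C9 still carries its methyl group and its hydrogen. C5 still carries its hydrogen and the methylene group, with the two methoxy groups unchanged on the next carbon of that side chain. The methyl group and the side chain stand on neighbouring ring carbons, and the drawing gives C5 and C9 each a defined configuration.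

A bond's progress is the share made of its change in Wiberg bond order from end to end of the path; the energies, electronic, in the gas phase, at B3LYP-D3(BJ)/def2-SVP, count from the complex of the two partners. This step's barrier is 22.6 kcal/mol and its reaction energy -30.9 kcal/mol. The saddle point in numbers: C9-C5 2.44 Å (bond order 0.31) and C4-O1 1.66 Å (bond order 0.56). At the saddle point the two forming bonds have come 42% of their way on the mean; its class, 342 steps computed alike, has a median of 34%, with eight of ten from 29% to 41%: this step lies at the upper edge of that span, within a point of its end. Up to a reaction energy of -30.7 kcal/mol, their median, these steps make up the more downhill half, with saddle points at a median of 32%; the other half at 36%: 4 points apart, the more downhill half the less far along, but step by step the tie is weak (a correlation of +0.33 between reaction energy and progress; under +0.50): in this class the two halves do not part clearly; this step is of the more downhill half. Taken class by class, 87 classes computed alike: the classes' saddle points lie at a median of 27% in the third with the most downhill median reaction energies (-107.9 kcal/mol to -31.5 kcal/mol), 39% in the middle third, 51% in the third at the uphill end (-9.5 kcal/mol to +39.7 kcal/mol); this step's class, at -30.7 kcal/mol, belongs to the middle third; for related steps textbooks know this direction, the more downhill the earlier the saddle point, as the Hammond postulate. A next step of this step's class has 7 points to allow for around the class's median: eight of ten or more of its steps keep within that.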